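Bonds to make and break in `[H]/N=[CH:7]\[C:8](=O)/[N:2]=[CH:4]\[CH3:9]>>O=[C:8]=[N:2][CH:4]=[CH2:9].N=[CH2:7]`: C7-H9 forms, C9-H9 breaks and C8-C7 breaks. I commit to that list. H9 sits on the methyl carbon C9 and ends up on C7. C7 leaves C8 and goes off with its nitrogen as `[CH2:7]=N`. The other fragment is `[CH2:9]=[CH:4][N:2]=[C:8]=O`. Now the bonds that stay. C9-C4 rises to a double bond. C4-N2 drops to a single bond. C8-N2 rises to a double bond. I walk round the atoms: H9, C7, C8, N2, C4, C9, and back to H9. At the saddle point these reacting atoms form a ring of six atoms.

How high is that saddle point? How far does the number differ from one level to the next? And how large is the reaction energy at each level? I keep these open for now.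

The structures come from one level: the saddle point and the minima on both sides were optimised at B3LYP-D3(BJ)/def2-SVP. Every other level here is a single point on those structures. I begin with the level of the geometry. The level is B3LYP-D3(BJ)/def2-SVP in the gas phase and the energies are given in electronic energy, unless something else is named; a barrier is counted from the minimum at the reactant end of the path. For this step the calculation gives a barrier of 57.2 kcal/mol in electronic energy above the minimum at the reactant end of the path at B3LYP-D3(BJ)/def2-SVP in the gas phase. The second quantity is a reaction energy in electronic energy between the minima at the two ends of the path at B3LYP-D3(BJ)/def2-SVP in the gas phase that comes to 8.5 kcal/mol.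

Now I remove the dispersion term and keep the basis set. That gives a barrier of 58.8 kcal/mol in electronic energy above the minimum at the reactant end of the path at B3LYP/def2-SVP//B3LYP-D3(BJ)/def2-SVP in the gas phase. Beside it stands a reaction energy in electronic energy between the minima at the two ends of the path at B3LYP/def2-SVP//B3LYP-D3(BJ)/def2-SVP in the gas phase that comes to 6.7 kcal/mol. At B3LYP-D3(BJ)/def2-SVP, in electronic energy, the D3(BJ) dispersion term lowers the barrier, counted from the minimum at the reactant end of the path, by 1.6 kcal/mol.

Next I change the functional and the basis set in one move. The same structures now yield a barrier of 62.0 kcal/mol in electronic energy above the minimum at the reactant end of the path at M06-2X/def2-TZVP//B3LYP-D3(BJ)/def2-SVP in the gas phase. Its partner is a reaction energy in electronic energy between the minima at the two ends of the path at M06-2X/def2-TZVP//B3LYP-D3(BJ)/def2-SVP in the gas phase that comes to 9.9 kcal/mol. In electronic energy in the gas phase, the change from B3LYP-D3(BJ)/def2-SVP to M06-2X/def2-TZVP//B3LYP-D3(BJ)/def2-SVP raises the barrier, counted from the minimum at the reactant end of the path, by 4.8 kcal/mol.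

One name remains. The final single point brings a barrier of 63.8 kcal/mol in electronic energy above the minimum at the reactant end of the path at ωB97M-V/def2-TZVP//B3LYP-D3(BJ)/def2-SVP in the gas phase. With it comes a reaction energy in electronic energy between the minima at the two ends of the path at ωB97M-V/def2-TZVP//B3LYP-D3(BJ)/def2-SVP in the gas phase that comes to 11.8 kcal/mol. In electronic energy in the gas phase, the change from B3LYP-D3(BJ)/def2-SVP to ωB97M-V/def2-TZVP//B3LYP-D3(BJ)/def2-SVP raises the barrier, counted from the minimum at the reactant end of the path, by 6.6 kcal/mol.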